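`Br[C:8](=[CH2:9])[CH:5]=[O:3].C1CO[CH:1]=[CH:2]C1`

How do the bonds change in this reaction, and what barrier does it have under two kinds of calculation?

Let us read the groups off the structures: a bromine atom and an aldehyde group sit on C8, and a ring oxygen sits on C1, in `Br[C:8](=[CH2:9])[CH:5]=[O:3].C1CO[CH:1]=[CH:2]C1>>Br[C:8]1=[CH:5][O:3][C@@H:1]2OCCC[C@@H:2]2[CH2:9]1`. The step drawn here, read from left to right, is a hetero-Diels-Alder reaction of a heterodiene with an alkene.

The heterodiene is `[CH2:9]=[C:8](Br)[CH:5]=[O:3]`, a chain of four atoms: O3, C5, C8 and C9. O3 is double-bonded to C5, which carries one hydrogen. C5 is joined by a single bond to C8, the carbon that bears the bromine, and C8 is double-bonded to C9, a methylene end with two hydrogens. The alkene is `[CH:2]1=[CH:1]OCCC1`, a six-membered ring that holds one oxygen atom and one double bond, C2-C1. C1 bears the ring oxygen and one hydrogen; C2 bears one hydrogen and a ring methylene group.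

Two bonds form between the molecules. C9-C2 joins the methylene end of the heterodiene to the alkene carbon that carries the ring methylene group, and O3-C1 joins the aldehyde oxygen to the alkene carbon that carries the ring oxygen. Within the heterodiene, C5-O3 drops to a single bond, C9-C8 drops to a single bond, and C8-C5 rises to a double bond. In the alkene, C2-C1 drops to a single bond.

The product has a new six-membered ring of C1, C2, C9, C8, C5 and O3, fused to the old ring along C2-C1. C1 now bears two oxygen atoms, O3 and the ring oxygen, and C8 bears the bromine on its new double bond to C5.

Gas phase, electronic energies, barriers from the separated molecules; the geometries come from B3LYP-D3(BJ)/def2-SVP. The transition state computed for this step is the exo one. 20.4 kcal/mol at M06-2X/def2-TZVP, 20.4 kcal/mol at ωB97M-V/def2-TZVP: this step's barrier moves by 0.0 kcal/mol between the two. For that change the class's median is +0.4 kcal/mol over 153 steps computed alike; eight of ten lie between 0.0 kcal/mol and +0.8 kcal/mol; this step lies at the lower edge of that span. The class's median move, +0.4 kcal/mol, is small: what counts on a next step of this class computed alike is the allowance: the barrier at M06-2X/def2-TZVP with the median added came within 0.4 kcal/mol of the barrier at ωB97M-V/def2-TZVP in eight of ten or more of these steps. This step's own sum, 20.8 kcal/mol, misses its barrier at ωB97M-V/def2-TZVP by 0.4 kcal/mol: within the allowance.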